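Notes to self, reading the drawing before anything else: `C[C:3]([O:8][c:7]1c(OC)c(c([c:9]([cH:4]1)NC=O)O)CC[C@@H]1C(c2c(O)cc(O)c(Cl)c2C1)=O)([CH:1]=[CH2:5])C>>C[C:3](C)=[CH:1][CH2:5][C@H:4]1[C:9](NC=O)=C(C(=C([C:7]1=[O:8])OC)CC[C@H]1Cc2c(c(O)cc(O)c2C1=O)Cl)O`

O8 sits on the ring carbon C7 and carries C3. C3 bears two methyl groups and the vinyl unit, C1 joined to the terminal C5 by a double bond. C4 is the ring carbon next to C7, and it carries only a hydrogen. Its other ring neighbour is C9, which bears the formamide nitrogen. On the far side of C9 comes a ring carbon with a hydroxyl group, and on the far side of C7 comes a ring carbon with a methoxy group. The long side chain with the chlorinated bicyclic ketone sits on the ring carbon between those two, and none of its atoms is labelled as reacting.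

In kind, the step is a Claisen shift of an allyl aryl ether.

What has to change? C5-C4 forms and C3-O8 breaks, and those are the only two bonds drawn as made or lost. In the product C4 holds its hydrogen and carries the new chain through C5. O8-C7 becomes a double bond, so C7 is a ketone carbon in the product. C7-C4 and C4-C9 each drop to a single bond. In the chain, C1-C3 turns into a double bond and C5-C1 becomes single, which leaves the two methyl groups on an alkene carbon.

Open questions. How long are the two reacting bonds at the saddle point? How far have the ring bonds and the chain bonds changed there? How high does the barrier lie, and where does the product lie?

Lengths: the saddle point shows 2.16 Å for C5-C4 and 2.16 Å for C3-O8 in the transition state. For comparison, the reactant has a C3-O8 distance of 1.46 Å at the path's start. The product has C5-C4 measuring 1.57 Å at the path's end.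

Now bond orders. For later reference, the Wiberg bond orders were computed with GFN2-xTB. The two reacting bonds at the transition state have C5-C4 with a bond order of 0.35 in the transition state and C3-O8 with a bond order of 0.24. Inside the ring, the same structure has C7-C4 with a bond order of 1.18 and C4-C9 with a bond order of 1.24. The oxygen on the ring has O8-C7 with a bond order of 1.45. In the three-carbon chain, the calculation shows C1-C3 with a bond order of 1.43 and C5-C1 with a bond order of 1.46.

On to energies: barriers count from the minimum on the reactant side, as gas-phase electronic energy, unless said otherwise. A neural network potential named OrbMol v2 yielded both geometries and energies.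

How high, then? The calculation puts the step at a 33.2 kcal/mol barrier. Comparing the two sides of the drawing, the step comes with a 9.5 kcal/mol reaction energy, between the two end minima. A single initial conformer stands behind the barrier. The potential approximates ωB97M-V in def2-TZVPD. To agree with DFT on similar steps, the energy of the saddle point was lowered by three tenths of a kcal/mol.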